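How far along its path does the saddle point of this step lie, and where does that place it among steps of its kind: `COc1cccc([C:6](=[O:1])[CH:4]=[C:5]=[O:3])c1.FC(F)(F)[CH:2]=[O:7]>>COc1cccc([C:6]2=[CH:4][C:5](=[O:3])[O:7][C@H:2](C(F)(F)F)[O:1]2)c1`?

Start with the bonds that have to be made: O1-C2 and C5-O7 are the two new ones, and no bond breaks outright. As drawn, from left to right, this step is a [4+2] cycloaddition of an alpha-oxoketene with a carbonyl compound to a 1,3-dioxin-4-one.

Now let us read each molecule slowly. The ketene partner is `COc1cccc([C:6](=[O:1])[CH:4]=[C:5]=[O:3])c1`. O1 is the carbonyl oxygen on C6, C6 is joined to C4, C4 is joined to C5, and C5 carries O3 as the ketene oxygen. C6 also holds an aryl ring, and that ring carries a methoxy group in the meta position relative to C6. C4 bears one hydrogen and stands between C6 and C5. C5 bears no hydrogen, and its neighbours are C4 and O3.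

The other partner is `FC(F)(F)[CH:2]=[O:7]`, an aldehyde. Its carbonyl carbon C2 bears a hydrogen and a trifluoromethyl group, and O7 is its carbonyl oxygen.

Next, the changes, one bond at a time. O1 forms a new bond to C2, and O7 forms a new bond to C5. C2-O7 drops to a single bond. O1-C6 drops to a single bond. C4-C5 drops to a single bond. C6-C4 rises to a double bond.

Now look at what comes out: `COc1cccc([C:6]2=[CH:4][C:5](=[O:3])[O:7][C@H:2](C(F)(F)F)[O:1]2)c1`. This molecule holds a six-membered ring, made of four carbons and two oxygens. Going round it you meet C6, C4, C5, O7, C2 and O1, and then you are back at C6. Four of these atoms, O1, C6, C4 and C5, come from the ketene partner, and the other two, C2 and O7, come from the aldehyde. O3 stays outside the ring as the carbonyl oxygen on C5.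

The groups are carried along unchanged. C6 keeps the aryl ring with its methoxy group, and C4 keeps its hydrogen. C2 keeps its hydrogen and its trifluoromethyl group and now stands between O1 and O7. C2 is also the one stereocentre drawn in the product.

At B3LYP-D3(BJ)/def2-SVP in the gas phase: electronic energies, counted from the complex of the two partners; a bond's progress is the share made of its change in Wiberg bond order between the path's two ends. 7.1 kcal/mol up to the saddle point, -25.6 kcal/mol from end to end of the path. At the saddle point O1-C2 measures 1.99 Å (bond order 0.28) and C5-O7 measures 2.14 Å (bond order 0.17). The 91 steps of its class, computed alike, have a median of 24% for how far the two forming bonds have come at the saddle point, and eight of ten lie between 21% and 31%; here it is 22% on the mean: this step lies at the lower edge of that span, within a point of its end. These steps split at their median reaction energy, -23.1 kcal/mol: the more downhill half has its saddle points at a median of 23%, the other half at 27%: in this class the bonds have come less far at the saddle points of the more downhill steps; this step is of the more downhill half. Three classes, computed alike and ordered by their median reaction energies, each with that median and, behind it, the median of how far the bonds have come at its saddle points: a 1,3-dipolar cycloaddition of a nitrile ylide to an alkene, 168 steps: -61.8 kcal/mol, 23%; this step's class, 91 steps: -23.1 kcal/mol, 24%; a cheletropic loss of sulfur dioxide from a 3-sulfolene to a diene, 485 steps: +1.0 kcal/mol, 54%. A next step of this step's class has 7 points to allow for around the class's median: eight of ten or more of its steps keep within that; less far the more downhill that next step is. At the more reliable ωB97M-V/def2-TZVP the median reaction energy for the 1,3-dipolar cycloaddition of a nitrile ylide to an alkene would be about -70 kcal/mol in place of -61.8 kcal/mol. At ωB97M-V/def2-TZVP the median reaction energy for the cheletropic loss of sulfur dioxide from a 3-sulfolene to a diene would be about +14 kcal/mol in place of +1.0 kcal/mol.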